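In the reaction `C1CC1[C:4]#[N+:5][CH2-:2].N#CC[N:7]=[CH2:6]>>N#CC[N:7]1[CH2:2][N:5]=[C:4](C2CC2)[CH2:6]1`, a cyclopropyl group sits on C4 and a cyanomethyl group on N7. C2 and C6 are methylene ends, C2 with the formal negative charge and its neighbour N5 with the formal positive one.

The step drawn here, read from left to right, is a 1,3-dipolar cycloaddition of a nitrile ylide to an imine. Partner A is `[CH2-:2][N+:5]#[C:4]C1CC1`, which bears C2, C4 and N5, and partner B is `[CH2:6]=[N:7]CC#N`, which bears C6 and N7.

Two bonds form, C4-C6 and C2-N7, while C6-N7 drops to a single bond and C4-N5 drops from a triple to a double bond. The drawn product holds a five-membered ring. How far has each new bond come at the transition state, what has happened to the bonds already present, and which partner gives up charge?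

The optimised saddle point has C4-C6 at 2.18 Å and C2-N7 at 2.65 Å at the transition state. The closed ring has a C4-C6 distance of 1.52 Å at the product end of the path and a C2-N7 distance of 1.48 Å. To follow the bonds by their order, note that the bond orders are of Wiberg's kind, in the IAO basis and the charges are IAO charges, at B3LYP-D3(BJ)/def2-SVP. C4-C6 has made 32% of its change in bond order at the transition state, and C2-N7 has made 17% of its change in bond order. The two forming bonds have made 25% of their change in bond order on average, and this is an early transition state. Of the bonds already present, the calculation shows a C6-N7 bond order of 1.64 at the transition state and a C2-N5 bond order of 1.55.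

Turning to the flow of electrons, partner A has given up 0.24 e of charge at the transition state, and partner B has taken up 0.24 e of charge at the transition state. Within partner B, N7 carries a charge of -0.26 e on N7 at the reactant end of the path and a charge of -0.36 e on N7 at the transition state.

Energies come next. Here the level is ωB97M-V/def2-TZVP//B3LYP-D3(BJ)/def2-SVP in the gas phase, energies are told in enthalpy and a barrier is measured from the separated molecules, save where something else is named. What does it cost to bend each partner into its shape at the saddle point? The electronic distortion energy of partner A at B3LYP-D3(BJ)/def2-SVP in the gas phase, 9.7 kcal/mol, is larger than that of partner B, 7.5 kcal/mol. Set against this cost is an electronic interaction energy of -19.2 kcal/mol between the two distorted partners at the transition state at B3LYP-D3(BJ)/def2-SVP in the gas phase.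

How high is the climb from the two partners? The calculation arrives at a 2.4 kcal/mol barrier at ωB97M-V/def2-TZVP//B3LYP-D3(BJ)/def2-SVP in the gas phase, in enthalpy, above the separated molecules. Where does the step end? It ends in `N#CCN1CN=C(C2CC2)C1`, with a -65.4 kcal/mol reaction energy at ωB97M-V/def2-TZVP//B3LYP-D3(BJ)/def2-SVP in the gas phase, in enthalpy, between the separate, relaxed molecules of the two sides.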